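`C[Se@:1]([CH2:8][C:2](c1c(F)c(F)c(F)c(F)c1F)=[CH2:5])=[O:6]`

Reading the reactant outward from selenium, Se1 carries a methyl group, the oxygen O6 on a drawn double bond, and the methylene carbon C8. Next to C8 stands C2, an alkene carbon bearing a pentafluorophenyl group, and C2 is double-bonded to the terminal methylene carbon C5. The step as drawn is `C[Se@:1]([CH2:8][C:2](c1c(F)c(F)c(F)c(F)c1F)=[CH2:5])=[O:6]>>C[Se:1][O:6][CH2:5][C:2](c1c(F)c(F)c(F)c(F)c1F)=[CH2:8]`. As drawn, from left to right, this step is a [2,3]-sigmatropic rearrangement of an allylic sulfoxide or selenoxide (the Mislow-Evans type). In the reactant, Se1 is drawn with a defined configuration, and O6 and C5 lie at the two ends of a chain that runs through Se1, C8 and C2. Those two end atoms are the ones that join: C5-O6 forms, linking the oxygen to the terminal alkene carbon. At the other side of the chain, C8-Se1 breaks, and the carbon skeleton comes away from selenium at the point where it was attached. C2-C8 rises to a double bond, C5-C2 drops to a single bond, and Se1-O6 drops to a single bond. At the saddle point the reacting atoms form a ring of five atoms. What is new in the product, `[CH2:8]=[C:2]([CH2:5][O:6][Se:1]C)c1c(F)c(F)c(F)c(F)c1F`, is the link from selenium through oxygen to carbon: Se1 now bears the methyl group and O6, O6 bears C5, and C8 is the terminal methylene carbon of the alkene. The geometries come from B3LYP-D3(BJ)/def2-SVP; the barriers, electronic energies in the gas phase, count from the reactant at its lowest located minimum. This step's barrier reads 17.0 kcal/mol at M06-2X/def2-TZVP and 17.6 kcal/mol at ωB97M-V/def2-TZVP, a move by +0.6 kcal/mol. In its class, 115 steps computed alike, the same change comes to +0.5 kcal/mol in the median and to between -0.2 kcal/mol and +1.0 kcal/mol in eight of ten: this step lies inside that span. In the median the class hardly moves, by +0.5 kcal/mol: what matters is the allowance; take the barrier at M06-2X/def2-TZVP of a next step computed alike and add the median of its class; the barrier at ωB97M-V/def2-TZVP should lie within 0.7 kcal/mol of that: the sum lay that near in eight of ten or more of the steps counted. Taken as it is, this step's barrier at M06-2X/def2-TZVP misses the one at ωB97M-V/def2-TZVP by 0.6 kcal/mol; the sum with the median, 17.5 kcal/mol, is 0.1 kcal/mol off, within the allowance. This step is not among the 115 steps counted.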